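Notes to self, structures first. The three-nitrogen partner `C/[N:7]=[N+:4](\C)[N-:3]C(C)=O` has an acetyl group on N3, a methyl group on the middle nitrogen N4 and a methyl group on N7. N3 carries the formal minus charge and N4 the formal plus. The alkene partner is `C/[CH:5]=[CH:1]/OC(F)(F)F` in one member and `C/[CH:5]=[CH:1]/OC` in the other: C5 carries a methyl group and C1 carries the oxygen group. That oxygen group is the one thing that differs, trifluoromethoxy in one member and methoxy in the other. Three fluorines stand in place of three hydrogens on the carbon behind the oxygen. The group stands directly on C1, an atom that gains a bond. Two bonds form, N7-C1 and N3-C5, while C1-C5 drops to a single bond and N7-N4 drops to a single bond. The product `CC(=O)N1[C@@H](C)[C@H](OC(F)(F)F)N(C)N1C` holds a five-membered ring of three nitrogens and two carbons.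

The forecaster reasoned that the acetyl group on N3 would pull electron density out of the nitrogen chain. It reasoned that the main interaction should then be donation from the filled orbital of the alkene into the empty orbital of the chain. A methoxy group was expected to raise the energy of that filled orbital. The forecaster argued that the three fluorines would drain the oxygen lone pairs and weaken the donation. The forecaster concluded that the methoxy member would have the lower barrier and guessed a figure for the gap.

The level is ωB97M-V/def2-TZVP//B3LYP-D3(BJ)/def2-SVP in the gas phase and the energies are given in electronic energy, unless something else is named; a barrier is counted from the separated molecules. The blind forecast that the methoxy member would have the lower barrier does not hold: the barrier in electronic energy above the separated molecules at ωB97M-V/def2-TZVP//B3LYP-D3(BJ)/def2-SVP in the gas phase for the trifluoromethoxy member, 12.1 kcal/mol, is lower than that for the methoxy member, 16.6 kcal/mol. On the size of the gap, the blind forecast of 2.5 kcal/mol for the gap by which the methoxy member would lie below the other, both barriers taken in electronic energy above the separated molecules at ωB97M-V/def2-TZVP//B3LYP-D3(BJ)/def2-SVP in the gas phase, came out 7.0 kcal/mol too large. With the fluorines in place on the oxygen group, the barrier in electronic energy above the separated molecules at ωB97M-V/def2-TZVP//B3LYP-D3(BJ)/def2-SVP in the gas phase of the trifluoromethoxy member lies 4.5 kcal/mol below that of the methoxy member.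

Now the transition states, each of the exo shape. Endo and exo go by the alkene's methyl group here, and not by its ether group. The group stands on C1. The bonds to ask about are N7-C1, at that carbon, and N3-C5, at the other end of the alkene. By bond order is meant the Wiberg bond order in the IAO basis, by charge the IAO charge, at B3LYP-D3(BJ)/def2-SVP. In the calculation, N3-C5 and N7-C1 are about equally far along at the transition state of the trifluoromethoxy member, and at the transition state of the methoxy member, N3-C5 and N7-C1 are about equally far along. Across the pair, the two members are about the same in the mean share of their change in bond order that the two forming bonds have made, the charge on N7, the charge on N3 and the synchronicity, all at the transition state.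

What differs sits on the alkene carbons. On the carbon that holds the group, the charge on C1 at the transition state of the trifluoromethoxy member, 0.02 e, is more negative than that at the transition state of the methoxy member, 0.06 e. At C5, the trifluoromethoxy member shows a charge of -0.08 e on C5 at the transition state of the trifluoromethoxy member, and the methoxy member shows a charge of -0.10 e on C5 at the transition state of the methoxy member.

Then the end of the step, with the ring closed: the reaction energy in electronic energy between the separate, relaxed molecules of the two sides at ωB97M-V/def2-TZVP//B3LYP-D3(BJ)/def2-SVP in the gas phase for the methoxy member, -47.0 kcal/mol, and that for the trifluoromethoxy member, -47.8 kcal/mol, are about the same. For comparison, the barrier in electronic energy above the separated molecules at B3LYP-D3(BJ)/def2-SVP in the gas phase for the methoxy member, 9.1 kcal/mol, is higher than that for the trifluoromethoxy member, 4.7 kcal/mol.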